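Notes to self on the ring closure of `CC(=O)C=[N+]=[N-]` with `C=C(C)OCC`, written so I can rerun it in my head later.

Start with what sits where. In `CC(=O)[CH:9]=[N+:4]=[N-:2]` the carbon C9 carries one hydrogen and an acetyl group, and it is double-bonded to N4, which bears the formal positive charge. N4 is double-bonded to the terminal N2, which bears the formal negative charge. In `CCO[C:1](C)=[CH2:7]` the alkene carbon C1 carries both a methyl group and an ethoxy group, while C7 is a plain methylene end with nothing but hydrogens on it.

The product is `CCO[C@@:1]1(C)[N:2]=[N:4][C@@H:9](C(C)=O)[CH2:7]1`. Reading it against the reactants: C9-C7 forms and N2-C1 forms. These two new bonds join the three-atom chain C9, N4, N2 to the two alkene carbons, so a five-membered ring closes. In the drawn structures C9-N4 drops to a single bond and C7-C1 drops to a single bond. N4 and N2 stay joined by a double bond as drawn, and both formal charges are gone. C1 ends up as a ring carbon with four different neighbours: oxygen, methyl, N2 and C7. The whole thing in one line is `CC(=O)[CH:9]=[N+:4]=[N-:2].CCO[C:1](C)=[CH2:7]>>CCO[C@@:1]1(C)[N:2]=[N:4][C@@H:9](C(C)=O)[CH2:7]1`. The reacting atoms form a ring of five atoms at the transition state, and the acetyl carbonyl there is s-trans to the reacting C9-N4 double bond.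

Questions to carry along the path. How many stages does the path have? Where on it does the transition state lie? How long are the two new bonds at the top, and how high is the top? How do the two new bonds stand near the product end?

Conventions, once: bond orders are Wiberg bond orders in the IAO basis. Also, the level is B3LYP-D3(BJ)/def2-SVP in the gas phase and the energies are given in electronic energy, unless something else is named; a barrier is counted from the complex of the two partners.

On the number of stages, the path runs in one stage. As for the position of the top, the transition state comes at 36% of the stretch of the path in which the bonds change, and judged by how far the bond changes have come, the transition state is early.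

Now look at the molecule at that place, with an eye on the two gaps that have to close, the one at the methylene end and the one at the carbon with the ethoxy group. 36% into the stretch of the path in which the bonds change, the electronic energy at B3LYP-D3(BJ)/def2-SVP in the gas phase stands at 22.5 kcal/mol above the complex of the two partners; C9-C7 is 2.19 Å long (bond order 0.37), N2-C1 is 2.28 Å long (0.29).

For the climb itself the calculation gives a 22.5 kcal/mol barrier in electronic energy above the complex of the two partners at B3LYP-D3(BJ)/def2-SVP in the gas phase. A single-point energy on the same geometry yields a 25.2 kcal/mol barrier in electronic energy above the complex of the two partners at ωB97M-V/def2-TZVP//B3LYP-D3(BJ)/def2-SVP in the gas phase.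

Next thing to track is each new bond by its own midpoint. On the carbon-carbon side, C9-C7 is half changed at 43% of the stretch of the path in which the bonds change. On the nitrogen-carbon side, N2-C1 is half changed at 51% of that stretch.

Last stop is close to the product end of the stretch, where the things to check are the two ring-closing distances against ordinary single-bond values, and where the energy stands relative to the complex. 96% into the stretch of the path in which the bonds change, the electronic energy at B3LYP-D3(BJ)/def2-SVP in the gas phase stands at 13.4 kcal/mol below the complex of the two partners; C9-C7 is 1.57 Å long (bond order 0.96), N2-C1 is 1.70 Å long (0.81).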